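`C/C(=[C-:3]\C)[N+:5](C)(N)[CH3:9]`

In step 1 C9-C3 forms and C9-N5 breaks. What does that leave behind? The starting molecule is `C/[C-]=C(\C)[N+](C)(C)N`, and with labels it reads `C/[C:7](=[C-:3]\C)[N+:5](N)([CH3:9])[CH3:2]`. C3 is one carbon of the double bond. It carries a formal negative charge and a single methyl group. Its partner in the double bond, C7, carries a methyl group and the nitrogen N5. N5 has four substituents and a formal positive charge: C7, an amino group, and two methyl groups, C9 and C2. The minus and the plus sit on atoms that are both bonded to C7. With the methyl group C9 bonded to C3 and not to N5, neither atom carries a formal charge.

Which molecule is that? It is `CC(C)=C(C)N(C)N`, with labels `C[C:7](=[C:3](C)[CH3:9])[N:5](N)[CH3:2]`. C3 now bears two methyl groups, one of them C9, and keeps its double bond to C7. N5 is a neutral nitrogen with three substituents: C7, the amino group and the methyl group C2. The nitrogen-nitrogen bond and the methyl group on C7 stand in both drawings of this step.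

How high is the barrier between these two drawings? An answer needs its conventions.

What is given here are electronic energies, without zero-point or thermal corrections, at B3LYP-D3/TZVP in the gas phase, and a barrier counts from the molecule before its step, optimised on its own. A trained classifier tied each saddle point to its reaction in the RGD1 data set, which reports no path followed from any of them at a DFT level; the energies, at B3LYP-D3/TZVP, are the set's own; bond orders and charges are ours, at B3LYP-D3(BJ)/def2-SVP on its geometries. The data set lists step 1 in the opposite direction: there the side told here as the reactant is listed as the product, and the barrier told here is counted from the data set's own energies of the saddle point and of that side.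

With that said, the calculation finds a barrier of 35.4 kcal/mol for step 1. Between the two sides there is a reaction energy of -61.6 kcal/mol for step 1. The way back has a reverse barrier of 96.9 kcal/mol for step 1.

How far has each of the two bonds to the methyl carbon changed at the saddle point? A word on the measures: charges are IAO charges and bond orders are Wiberg bond orders in the IAO basis, at B3LYP-D3(BJ)/def2-SVP on the data set's geometries. The optimised structure has C9-N5 at 2.02 Å and C9-C3 at 2.41 Å at the saddle point of step 1. In bond orders it shows C9-N5 with a bond order of 0.45 and C9-C3 with a bond order of 0.44.

What is a label worth beyond the step in which it was given?

One atom, one label, from the first structure to the last: that is our bookkeeping. Among like atoms of a molecule the calculations do not say which one carries a label on.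

What is there to change in `C[C:3]([CH3:9])=[C:7](C)[N:5]([CH3:2])N`? N5 carries one methyl group, C2. C3 is bonded to C7, and C7 is bonded to N5, as they were drawn in the step before. In step 2 C2-C3 forms and C2-N5 breaks. At the transition state the reacting atoms C2, C3, C7 and N5 form a ring of four atoms.

Which molecule does that give? It is `C/C(=N\N)C(C)(C)C`, with labels `C/[C:7]([C:3](C)([CH3:9])[CH3:2])=[N:5]\N`. C3 has four carbon substituents: C7 and three methyl groups, among them C9 and C2. N5 has given up its methyl group and is bonded to C7 and to the amino group alone. Between the two drawings of this step N5-C7 rises to a double bond and C7-C3 drops to a single bond. The nitrogen-nitrogen bond and the methyl group on C7 stand in both drawings, and neither drawing has a formal charge.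

How high is this barrier? The computed answer is a barrier of 71.6 kcal/mol for step 2. Between the two sides of this step there is a reaction energy of -18.9 kcal/mol for step 2. For the way back there is a reverse barrier of 90.6 kcal/mol for step 2.

What does the four-atom ring look like at its saddle point? It has C2-C3 at 2.45 Å and C2-N5 at 2.09 Å at the saddle point of step 2. The two bonds to the methyl carbon appear as C2-C3 with a bond order of 0.37 and C2-N5 with a bond order of 0.45. The two bonds of the frame appear as N5-C7 with a bond order of 1.52 and C7-C3 with a bond order of 1.30.

What has changed, by the labels, over both steps?

From the first structure to the last, by the labels: C9-C3 and C2-C3 are there at the end and were not at the start; C9-N5 and C2-N5 were there at the start and are not at the end.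

Now the energies of this chain of steps as a whole.

The data set computed each step by itself, as a separate entry. Laying them end to end is our doing: one entry's product is the next entry's reactant, and its energies in the two entries agree within 0.05 kcal/mol. Nothing in the numbers says that a molecule would take this road.

On one scale for both steps, the calculations have the product of step 1 lying 61.6 kcal/mol below the starting molecule.

On the two barriers: the largest barrier, 71.6 kcal/mol, is step 2's, and no rise to a later saddle point is larger: judged by electronic energy, step 2 is the slowest step of this chain. The highest point of this chain, the saddle point of step 1, does not belong to its slowest step: the largest barrier is step 2's.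

On where this road stops: the end of this chain lies 80.5 kcal/mol below the starting molecule.

On its top: the highest point of this chain is the saddle point of step 1, 35.4 kcal/mol above the starting molecule.

Where does the second saddle point stand on that scale? The saddle point of step 2 lies 10.0 kcal/mol above the starting molecule: the product of step 1 lies 61.6 kcal/mol below the starting molecule, and step 2's barrier of 71.6 kcal/mol comes on top of that.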